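`Fc1ccccc1[C:8]#[N+:6][O-:2].C[C:5]1=[CH:7]C1`

The ring of reacting atoms at the saddle point has five members, C8, N6, O2, C7 and C5, and the reaction that passes through it is drawn as `Fc1ccccc1[C:8]#[N+:6][O-:2].C[C:5]1=[CH:7]C1>>C[C@:5]12C[C@H:7]1[O:2][N:6]=[C:8]2c1ccccc1F`.

What does each partner bring to that ring? From `[O-:2][N+:6]#[C:8]c1ccccc1F` come three atoms in a row: C8, N6 and O2. C8 carries a benzene ring with fluorine on the ring carbon next to the point of attachment. C8 is triply bonded to N6, which bears a formal plus charge, and N6 is singly bonded to O2, which bears a formal minus charge. From `C[C:5]1=[CH:7]C1` come two atoms, C5 and C7, the ends of the double bond in a three-membered ring. C5 carries a methyl group, C7 carries a hydrogen, and a methylene carbon links the two.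

Which end meets which? The connectivity of the product settles it: C8 is bonded to C5, the carbon with the methyl group, and O2 is bonded to C7, the carbon with the hydrogen. Two bonds form, C8-C5 and O2-C7.

What becomes of the multiple bonds of the partners? C5-C7 drops to a single bond, and C8-N6 drops to a double bond. O2 and N6 remain joined in the product, as neighbours in the new ring.

What does the product look like as a whole? C5 has four carbon neighbours: the methyl carbon, the methylene carbon, C7 and C8. C7 has O2, C5, the methylene carbon and its hydrogen. The three-membered ring remains, and the new ring shares with it the edge between C5 and C7. The fluorinated benzene ring stays on C8, which is doubly bonded to N6.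

How high is the barrier to these changes?

Each number in a solvent rests on single points at the gas-phase geometries, in electronic energy at B3LYP-D3(BJ)/def2-SVP, and is set against the gas phase; the barrier is counted from the complex of the two partners; up to 0.5 kcal/mol counts as about the same. The calculation arrives at a barrier of 13.3 kcal/mol in the gas phase.

Acetonitrile raises the barrier by 0.5 kcal/mol in the conductor-like model and raises it by 0.8 kcal/mol in SMD: the first counts as about the same as in the gas phase.

Toluene raises the barrier by 0.3 kcal/mol in the conductor-like model and raises it by 0.8 kcal/mol in SMD: the first counts as about the same as in the gas phase.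

Between the two solvents in the conductor-like model the barrier differs by 0.2 kcal/mol, which counts as about the same.

Charges are IAO charges. The labelled atoms are C8, N6 and O2 of `[O-:2][N+:6]#[C:8]c1ccccc1F` and C5 and C7 of `C[C:5]1=[CH:7]C1`: at them C8-C5 and O2-C7 form, C5-C7 drops to a single bond and C8-N6 drops to a double bond. At the transition state the labelled atoms bear 0.17 e less charge, signs aside, than at the reactant end of the path. In every 100 steps computed alike whose labelled atoms bear over 0.10 e less charge, signs aside, at the transition state, acetonitrile in the conductor-like model lowers the barrier in 31, raises it in 31 and leaves it about the same in 38: this step belongs to the 38 with about the same barrier; in SMD acetonitrile raises this step's barrier.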